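`CC(=O)[C@H:7]1[CH:2]=[CH:8][CH2:6][O:9][S@@:1]1=O`

An acetyl group sits on C7 of the six-membered ring of `CC(=O)[C@H:7]1[CH:2]=[CH:8][CH2:6][O:9][S@@:1]1=O`, and C7 is the ring carbon bonded to the sulfur S1. Next to S1 in the ring stands the oxygen O9, and a second oxygen, double-bonded, sits on S1 outside the ring. Drawn in full, the step is `CC(=O)[C@H:7]1[CH:2]=[CH:8][CH2:6][O:9][S@@:1]1=O>>CC(=O)/[CH:7]=[CH:2]\[CH:8]=[CH2:6].O=[S:1]=[O:9]`.

The step drawn here, read from left to right, is a retro-hetero-Diels-Alder loss of sulfur dioxide from a sultine to a diene.

On the left stands a single molecule, the sultine. It has one carbon-carbon double bond, C2-C8, and a methylene carbon, C6, bonded to O9. C7 and S1 are both stereocentres on this side, and neither is one on the right. On the right stand two molecules: the diene `[CH2:6]=[CH:8]/[CH:2]=[CH:7]\C(C)=O`, which carries the acetyl group on C7, and sulfur dioxide `O=[S:1]=[O:9]`. Two single bonds of the ring break: C7-S1 and C6-O9. No new bond joins two atoms that are apart on the left. C7-C2 rises to a double bond and C8-C6 rises to a double bond, while C2-C8 drops to a single bond. O9-S1 rises to a double bond. The new double bond C7-C2 is drawn cis, with the acetyl group and C8 on one side of it, and C6 ends as a terminal methylene carbon. The reacting atoms form a ring of six atoms at the transition state, which is endo and has the acetyl carbonyl group s-trans to the forming double bond C7-C2.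

Throughout this class one molecule becomes two; both reaction energies are taken between the separate, relaxed molecules of the two sides, the reactant side's energy being taken off the product side's; the geometries, the harmonic frequencies and the energies all come from one level, B3LYP-D3(BJ)/def2-SVP in the gas phase; 298.15 K, every species an ideal gas at 1 atm. The electronic reaction energy of this step, 11.1 kcal/mol, becomes -5.0 kcal/mol in free energy: the correction amounts to -16.1 kcal/mol. -14.0 kcal/mol is the entropy term by itself: splitting one molecule into two trades vibration for translation and rotation; the rest of the correction, -2.1 kcal/mol, is zero-point energy and thermal enthalpy. Class aside, over 8,144 computed steps in which one molecule becomes two, none larger than 24 non-hydrogen atoms, the corrections have their median at -15.1 kcal/mol; -17.1 kcal/mol to -13.3 kcal/mol holds four in five; without a class to go by, the estimate is the electronic reaction energy less 15.1 kcal/mol, give or take 2.0 kcal/mol. That margin comes from the steps counted, most of which lose a small molecule, and does not hold for every class: many steps that split a molecule take off about 18 kcal/mol. Counting this class alone, 326 steps give a median correction of -16.3 kcal/mol, four in five between -17.0 kcal/mol and -15.7 kcal/mol; this step's own correction lies inside that range. To estimate the reaction energy in free energy of a further step of this class, take 16.3 kcal/mol off its electronic reaction energy and allow 0.7 kcal/mol, that range's farthest reach from its median; what the margin covers is the correction's spread, not the error of a reaction energy. On this step, by the count of molecules alone, 11.1 kcal/mol less 15.1 kcal/mol gives -4.0 kcal/mol, 1.0 kcal/mol from the computed -5.0 kcal/mol: inside the count's margin of 2.0 kcal/mol. The class's rule yields 11.1 kcal/mol less 16.3 kcal/mol, that is -5.2 kcal/mol, and leaves 0.2 kcal/mol to the computed -5.0 kcal/mol: inside the class's margin of 0.7 kcal/mol; of the two the class's rule lands nearer. A basis as small as def2-SVP describes oxidised sulfur poorly. For steps of this kind the more reliable ωB97M-V/def2-TZVP puts the electronic reaction energy about 6 kcal/mol lower than B3LYP-D3(BJ)/def2-SVP does, which would make it about +5 kcal/mol for this step.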